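The question is what barrier the step `CC(C)(C)[CH:1]=[N+:7]=[N-:8].COC(=O)[C:5]#[C:9]C(F)(F)F>>COC(=O)[C:5]1=[C:9](C(F)(F)F)[N:8]=[N:7][C@@H:1]1C(C)(C)C` has in each of two kinds of calculation, where it stands among the steps of its class, and what allowance this gives for a next step of the class.

A tert-butyl group sits on C1, the diazo carbon, which also bears one hydrogen and is joined to N7 by a double bond as drawn. N7 carries the formal plus charge and is joined to the terminal nitrogen N8, which carries the formal minus charge. In the alkyne, C5 bears the carbonyl carbon of a methyl ester group and C9 bears a trifluoromethyl group, with the triple bond C5-C9 between them. As drawn, from left to right, this step is a 1,3-dipolar cycloaddition of a diazo compound to an alkyne.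

The diazo compound brings the chain C1, N7, N8 to the reaction, and the alkyne brings its two carbons, C5 and C9. The two ends of the alkyne bear different groups, so two ways of joining the partners can be drawn. The step here pairs C1 with the ester-bearing C5 and N8 with the trifluoromethyl-bearing C9. Two bonds form: C1-C5 and N8-C9. C1-N7 drops to a single bond. C5-C9, a triple bond in the alkyne, is a double bond in the product. N7-N8 is drawn as a double bond on both sides of the arrow. At the saddle point the reacting atoms C1, C5, C9, N8 and N7 form a ring of five atoms.

The product holds a new five-membered ring of three carbons and two nitrogens, and it carries no formal charges. C1 is now a saturated ring carbon and a stereocentre as drawn, bearing hydrogen and the tert-butyl group. C5 bears the ester group and C9 the trifluoromethyl group, on the ring double bond.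

Electronic energies in the gas phase, barriers from the complex of the two partners; both levels on geometries from B3LYP-D3(BJ)/def2-SVP. At B3LYP-D3(BJ)/def2-SVP the saddle point lies 0.3 kcal/mol below the separated molecules and above the complex to which they first bind, 9.6 kcal/mol below them: the barriers here count from that complex. The depth of the complex is no sharp number here: in a double-zeta basis close partners borrow each other's basis functions, and that lowers both the complex and the transition state by a few kcal/mol against the separated molecules. At B3LYP-D3(BJ)/def2-SVP this step's barrier is 9.3 kcal/mol, at ωB97M-V/def2-TZVP 9.7 kcal/mol: a move by +0.4 kcal/mol. Its class, 248 steps computed alike, has a median of +1.9 kcal/mol for that change, with eight of ten from +0.7 kcal/mol to +3.3 kcal/mol: this step lies under the lower end of that span. In eight of ten or more of these steps the class's median, added to the barrier at B3LYP-D3(BJ)/def2-SVP, gave the barrier at ωB97M-V/def2-TZVP to within 1.4 kcal/mol: on a next step of the class computed alike allow for that much. On this step itself 9.3 kcal/mol with the median added gives 11.2 kcal/mol, 1.5 kcal/mol from the 9.7 kcal/mol at ωB97M-V/def2-TZVP: outside that allowance; taken as it is, the barrier at B3LYP-D3(BJ)/def2-SVP misses that at ωB97M-V/def2-TZVP by 0.4 kcal/mol; this step is itself among the 248 steps counted.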